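`c1coc(-c2cc[c:5]([N:3]=[N+:8]=[N-:6])[n:2]c2)n1`

The structures as drawn show one reacting unit in both reactions: a pyridine ring whose carbon C5 bears an azide chain of N3, N8 and N6, with the ring nitrogen N2 standing next to C5. The oxazol-2-yl member `[N-:6]=[N+:8]=[N:3][c:5]1ccc(-c2ncco2)c[n:2]1` and the ethoxy member `CCOc1cc[c:5]([N:3]=[N+:8]=[N-:6])[n:2]c1` share that unit. The one change is the group on the ring carbon para to C5 and meta to N2. That carbon stands next to neither N2 nor C5, and it gains or loses no bond. The closure, written for the oxazol-2-yl member, is `c1coc(-c2cc[c:5]([N:3]=[N+:8]=[N-:6])[n:2]c2)n1>>c1coc(-c2cc[c:5]3[n:3][n:8][n:6][n:2]3c2)n1`. The new bond N2-N6 forms in it, and a fused tetrazole ring closes through C5, N3, N8, N6 and N2.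

The forecaster pictured N2 attacking N6 with its lone pair. It expected the barrier to respond to the electron density of the ring at N2 and C5. The forecaster reasoned that the ethoxy group would donate density into the ring and make N2 a better nucleophile. It reasoned that the oxazol-2-yl group would withdraw density and lower the lone-pair energy on N2. The forecaster concluded that the ethoxy member would have the lower barrier and that the remote position of the group would limit the gap.

Unless something else is named, an energy here is an electronic energy at ωB97M-V/def2-TZVP on geometries from B3LYP-D3(BJ)/def2-SVP in the gas phase, and a barrier is counted from the reactant at its lowest located minimum. The blind forecast that the ethoxy member would have the lower barrier does not hold: the barrier in electronic energy above the reactant at its lowest located minimum at ωB97M-V/def2-TZVP//B3LYP-D3(BJ)/def2-SVP in the gas phase for the ethoxy member, 21.4 kcal/mol, is higher than that for the oxazol-2-yl member, 20.2 kcal/mol. On the size of the gap, the blind forecast of 2.0 kcal/mol for the gap by which the ethoxy member would lie below the other, both barriers taken in electronic energy above the reactant at its lowest located minimum at ωB97M-V/def2-TZVP//B3LYP-D3(BJ)/def2-SVP in the gas phase, came out 3.2 kcal/mol too large. For the pair as computed, the barrier in electronic energy above the reactant at its lowest located minimum at ωB97M-V/def2-TZVP//B3LYP-D3(BJ)/def2-SVP in the gas phase of the ethoxy member lies 1.2 kcal/mol above that of the oxazol-2-yl member.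

The transition states come next, one feature at a time. By bond order is meant the Wiberg bond order in the IAO basis, by charge the IAO charge, at B3LYP-D3(BJ)/def2-SVP. The bond to ask about is N2-N6, the new bond between the ring nitrogen and the azide terminus. For this bond and its ring nitrogen, the two members are about the same in the share of its change in bond order that N2-N6 has made and the charge on N2, all at the transition state. The terminal azide nitrogen carries a charge of -0.07 e on N6 at the transition state of the oxazol-2-yl member, beside a charge of -0.09 e on N6 at the transition state of the ethoxy member. Placed on the path, the transition state is early in both members.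

The step ends at the fused tetrazoles `c1coc(-c2ccc3nnnn3c2)n1` and `CCOc1ccc2nnnn2c1`. For these two closures, the reaction energy in electronic energy between the separate, relaxed molecules of the two sides at ωB97M-V/def2-TZVP//B3LYP-D3(BJ)/def2-SVP in the gas phase for the oxazol-2-yl member, -3.7 kcal/mol, is higher than that for the ethoxy member, -5.4 kcal/mol.

A second pair of barriers closes the comparison. The oxazol-2-yl member comes to a barrier for the oxazol-2-yl member of 20.8 kcal/mol in electronic energy above the reactant at its lowest located minimum at B3LYP-D3(BJ)/def2-SVP in the gas phase. The ethoxy member comes to a barrier for the ethoxy member of 21.8 kcal/mol in electronic energy above the reactant at its lowest located minimum at B3LYP-D3(BJ)/def2-SVP in the gas phase.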